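In `CO[C:5]1=[CH:3][C:6](=O)[C@@H:8]1C[Si](C)(C)C` a methoxy group sits on C5, and a trimethylsilylmethyl group, joined through its methylene carbon, sits on C8. The four ring atoms are C3, C5, C6 and C8, and the ring is a cyclobutenone: C5 and C3 share the ring double bond, C3 carries one hydrogen, C6 is the carbonyl carbon, and C8 carries one hydrogen besides the side chain. C6 is thus bonded to C3 and to C8, and C5 is bonded to C3 and to C8. C8 is the stereocentre of the reactant as drawn, and the silicon stands two bonds away from it.

The reaction as drawn is `CO[C:5]1=[CH:3][C:6](=O)[C@@H:8]1C[Si](C)(C)C>>CO/[C:5]([CH:3]=[C:6]=O)=[CH:8]/C[Si](C)(C)C`. Nothing enters or leaves, so reactant and product are isomers. The ring bond C6-C8 breaks and no new bond forms, so the step is a ring opening. C6 keeps its oxygen and its link to C3, and C6-C3 rises to a double bond, which gives a ketene end. C3-C5 drops to a single bond. C5-C8 rises to a double bond, so C8 becomes an alkene carbon with one hydrogen and the side chain, and the product as drawn has no stereocentre there. The methoxy group stays on C5. As drawn, that group and the side chain stand on opposite sides of the new alkene, which places the side chain on the same side as C3. The product is an open chain in which C8, C5, C3 and C6 stand in a row. What does breaking the ring cost?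

Energies are electronic, at B3LYP-D3(BJ)/def2-SVP; the barrier is counted from the minimum at the reactant end of the path; each number in a solvent rests on single points at the gas-phase geometries and is set against the gas phase; 0.5 kcal/mol or less counts as about the same. The computed ring opening has a barrier of 27.5 kcal/mol in the gas phase. With the conductor-like model, acetonitrile raises the barrier by 2.4 kcal/mol; toluene raises it by 1.3 kcal/mol. With SMD, acetonitrile raises the barrier by 2.4 kcal/mol; toluene raises it by 1.5 kcal/mol. Which of the two continuum models is used, the conductor-like one or SMD, moves the barrier by no more than 0.5 kcal/mol for either solvent. Charges are IAO charges. The labelled atoms are the four ring carbons C3, C5, C6 and C8 of the reactant as drawn: C6-C8 breaks, C6-C3 rises to a double bond, C5-C8 rises to a double bond, and C3-C5 drops to a single bond. At the transition state the labelled atoms bear 0.21 e more charge, signs aside, than at the reactant end of the path. Take 100 steps computed alike whose labelled atoms bear over 0.10 e more charge, signs aside, at the transition state: acetonitrile in the conductor-like model lowers the barrier in 64 of them, leaves it about the same in 21 and raises it in 15; this step is among the 15 with the higher barrier; in SMD acetonitrile raises this step's barrier.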